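A sceptic starts with what is actually drawn: `Br/[CH:9]=[CH:4]/[CH:3]=[CH2:7].C[C:5](C)=[CH:1]C(=O)C(F)(F)F>>C[C:5]1(C)[C@H:9](Br)[CH:4]=[CH:3][CH2:7][C@@H:1]1C(=O)C(F)(F)F`. C9 carries bromine, and the other end of that chain, C7, is a methylene end. In the second molecule, C5 carries two methyl groups, and C1 carries the trifluoroacetyl group. Two bonds form, C7-C1 and C9-C5, so a six-membered ring closes. C1-C5 drops to a single bond, as do C7-C3 and C4-C9, and C3-C4 rises to a double bond.

The step drawn here, read from left to right, is a Diels-Alder reaction.

The transition state in question is endo, with the trifluoroacetyl carbonyl group s-cis to the C1-C5 double bond and the reacting atoms in a ring of six. How high is its barrier? And what exactly does that word name: which kind of energy, and which level of theory?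

A height needs a stated convention: the setting, unless another is named: electronic energy, ωB97M-V/def2-TZVP//B3LYP-D3(BJ)/def2-SVP, the gas phase, with a barrier measured from the separated molecules. On those terms the calculation finds a barrier of 20.9 kcal/mol at ωB97M-V/def2-TZVP//B3LYP-D3(BJ)/def2-SVP in the gas phase, in electronic energy, above the separated molecules.

That is a bare electronic energy, so what happens when vibrations enter? The correction to ask about at the start is zero-point energy, which brings a barrier of 23.0 kcal/mol at ωB97M-V/def2-TZVP//B3LYP-D3(BJ)/def2-SVP in the gas phase, in electronic energy with zero-point energy, above the separated molecules. Next in line is enthalpy, with a barrier of 22.0 kcal/mol at ωB97M-V/def2-TZVP//B3LYP-D3(BJ)/def2-SVP in the gas phase, in enthalpy, above the separated molecules.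

Free energy demands two further answers: which standard state, and how the soft vibrations are handled. The harmonic treatment yields a barrier of 37.9 kcal/mol at ωB97M-V/def2-TZVP//B3LYP-D3(BJ)/def2-SVP in the gas phase, in free energy (harmonic, 1 atm), above the separated molecules. Changing the standard state yields a barrier of 36.0 kcal/mol at ωB97M-V/def2-TZVP//B3LYP-D3(BJ)/def2-SVP in the gas phase, in free energy (harmonic, 1 M), above the separated molecules.

The treatment of low modes after Grimme places each vibration's entropy between that of a harmonic oscillator and that of a free rotor, the closer to the rotor the softer the vibration, while zero-point energy and enthalpy stay harmonic. Under that treatment the calculation has a barrier of 38.2 kcal/mol at ωB97M-V/def2-TZVP//B3LYP-D3(BJ)/def2-SVP in the gas phase, in free energy (low modes after Grimme, 1 atm), above the separated molecules. The other standard state then gives a barrier of 36.3 kcal/mol at ωB97M-V/def2-TZVP//B3LYP-D3(BJ)/def2-SVP in the gas phase, in free energy (low modes after Grimme, 1 M), above the separated molecules.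

One doubt remains: how much hangs on the electronic method once the structures are held fixed? Here, on the geometries optimised at B3LYP-D3(BJ)/def2-SVP, the saddle point's and those of the minima on both sides, the barrier in electronic energy above the separated molecules in the gas phase comes to 13.6 kcal/mol at B3LYP-D3(BJ)/def2-SVP, 18.7 kcal/mol at B3LYP-D3(BJ)/def2-TZVP, 16.7 kcal/mol at M06-2X/6-31G(d) and 20.9 kcal/mol at ωB97M-V/def2-TZVP. Set against the geometry's own level, going from B3LYP-D3(BJ)/def2-SVP to B3LYP-D3(BJ)/def2-TZVP//B3LYP-D3(BJ)/def2-SVP, in electronic energy in the gas phase, raises the barrier, counted from the separated molecules, by 5.1 kcal/mol. Likewise, going from B3LYP-D3(BJ)/def2-SVP to M06-2X/6-31G(d)//B3LYP-D3(BJ)/def2-SVP, in electronic energy in the gas phase, raises the barrier, counted from the separated molecules, by 3.1 kcal/mol.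

Where does the step lead? The path has a -26.0 kcal/mol reaction energy at B3LYP-D3(BJ)/def2-SVP in the gas phase, in electronic energy, between the minima at the two ends of the path. It also has a -31.2 kcal/mol reaction energy at ωB97M-V/def2-TZVP//B3LYP-D3(BJ)/def2-SVP in the gas phase, in electronic energy, between the minima at the two ends of the path.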